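Question: for the ring opening `[H]/N=[C:7]1\[CH:1]=[N:9][N:6]1C>>C/[N:6]=[N:9]/[CH:1]=[C:7]=N`, how high is the barrier at the level that gave the geometries, and how does that number move when other levels are applied to the same structures?

The bonds change in a ring of four atoms, C1, N9, N6 and C7, and these same reacting atoms form a ring of four atoms at the saddle point. In the reactant `[H]/N=[C:7]1\[CH:1]=[N:9][N:6]1C`, N6 bears the methyl group and is joined to both N9 and C7. C7 bears the imine nitrogen outside the ring and is joined to C1. C1 holds a hydrogen and a double bond to N9. The product `C/[N:6]=[N:9]/[CH:1]=[C:7]=N` is an open chain, so one ring bond has to go. N6-C7 breaks. C1-C7 rises to a double bond. C1-N9 drops to a single bond. N9-N6 rises to a double bond. The carbon-nitrogen double bond outside the ring stays as drawn, so C7 ends with two double bonds, and the methyl group remains on N6.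

Two things are open. How high is the climb from the closed minimum to the saddle point? Where does the open chain lie in energy against the closed form?

For what comes next, energies are given in electronic energy at B3LYP-D3(BJ)/def2-SVP in the gas phase, unless something else is named, and a barrier is counted from the minimum at the reactant end of the path. For the climb the calculation gives a barrier in electronic energy above the minimum at the reactant end of the path at B3LYP-D3(BJ)/def2-SVP in the gas phase that comes to 23.2 kcal/mol. For the balance between the two minima it gives a reaction energy in electronic energy between the minima at the two ends of the path at B3LYP-D3(BJ)/def2-SVP in the gas phase that comes to 0.4 kcal/mol.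

What is the part of the dispersion term in this barrier? With that term left out, the calculation gives a barrier in electronic energy above the minimum at the reactant end of the path at B3LYP/def2-SVP//B3LYP-D3(BJ)/def2-SVP in the gas phase that comes to 22.8 kcal/mol. As the calculation has it, at B3LYP-D3(BJ)/def2-SVP, in electronic energy, the D3(BJ) dispersion term moves the barrier, counted from the minimum at the reactant end of the path, by 0.4 kcal/mol, which counts as about the same. The balance between the two minima is then a reaction energy in electronic energy between the minima at the two ends of the path at B3LYP/def2-SVP//B3LYP-D3(BJ)/def2-SVP in the gas phase that comes to -0.4 kcal/mol.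

The saddle point and the minima on both sides are now kept as they were optimised, and two further levels are applied to them as single points. What do they give for the same climb? The next calculation gives a barrier in electronic energy above the minimum at the reactant end of the path at M06-2X/def2-TZVP//B3LYP-D3(BJ)/def2-SVP in the gas phase that comes to 28.1 kcal/mol. Against the level of the geometries, in electronic energy in the gas phase, the change from B3LYP-D3(BJ)/def2-SVP to M06-2X/def2-TZVP//B3LYP-D3(BJ)/def2-SVP raises the barrier, counted from the minimum at the reactant end of the path, by 4.8 kcal/mol. For the two minima this calculation gives a reaction energy in electronic energy between the minima at the two ends of the path at M06-2X/def2-TZVP//B3LYP-D3(BJ)/def2-SVP in the gas phase that comes to 1.1 kcal/mol.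

The remaining calculation gives a barrier in electronic energy above the minimum at the reactant end of the path at ωB97M-V/def2-TZVP//B3LYP-D3(BJ)/def2-SVP in the gas phase that comes to 28.2 kcal/mol. Against the level of the geometries, in electronic energy in the gas phase, the change from B3LYP-D3(BJ)/def2-SVP to ωB97M-V/def2-TZVP//B3LYP-D3(BJ)/def2-SVP raises the barrier, counted from the minimum at the reactant end of the path, by 5.0 kcal/mol. For the two minima it gives a reaction energy in electronic energy between the minima at the two ends of the path at ωB97M-V/def2-TZVP//B3LYP-D3(BJ)/def2-SVP in the gas phase that comes to 3.1 kcal/mol.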